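Notes to self on this rearrangement. The forecaster pictured a concerted sigmatropic shift through a cyclic transition state, with the negatively charged oxygen as the nucleophilic end.

First, what the drawing gives. The reactant is `[CH2:7]=[CH:4][C@H:2](CC(C)C)[N+:5](C)(C)[O-:1]`: N5 carries two methyl groups and the oxide oxygen O1 and sits on C2, which also bears an isobutyl group and the vinyl group C4 and C7. N5 has the formal plus charge and O1 the formal minus. The product is `CC(C)C/[CH:2]=[CH:4]\[CH2:7][O:1][N:5](C)C`, with O1 bound to both C7 and N5 and the alkene now between C2 and C4. So C7-O1 forms, C2-N5 breaks, C4-C2 rises to a double bond and C7-C4 drops to a single bond.

Now the reasoning toward a barrier. The forecaster reasoned that the anionic oxygen would be a strong internal nucleophile and that the quaternary nitrogen would be a good leaving group. It expected these two features to keep the barrier down for a pericyclic step. It expected the isobutyl group on C2 to stabilise the partial positive character building there and so to lower the barrier somewhat. The forecaster expected the unsubstituted end C7 to offer no hindrance to the incoming oxygen.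

The geometry came next in its thinking. The forecaster expected C2-N5 to be strongly stretched at the saddle point, since cleavage from a quaternary centre should be well along before the new bond is strong. It expected C7-O1 to have a length typical of an oxygen nucleophile attacking an alkene end. The forecaster reasoned that the overall electronic reorganisation would be balanced, and that the transition state would sit central between reactant and product.

Over to the calculation. The saddle point has a single imaginary frequency of 165i cm-1, and the path runs in one stage.

How high is it? For the energies, unless something else is named, an energy here is a free energy (harmonic, 1 M) at M06-2X/def2-TZVP on geometries from B3LYP-D3(BJ)/def2-SVP in the gas phase, and a barrier is counted from the reactant at its lowest located minimum. Keeping the structures of the saddle point and of the minima on both sides as B3LYP-D3(BJ)/def2-SVP gave them, the barrier in free energy (harmonic, 1 M) above the reactant at its lowest located minimum in the gas phase is 12.7 kcal/mol at B3LYP-D3(BJ)/def2-SVP, 14.5 kcal/mol at B3LYP/6-31G(d), 23.3 kcal/mol at M06-2X/6-31G(d), 22.3 kcal/mol at ωB97X-D/6-311+G(d,p) and 25.1 kcal/mol at M06-2X/def2-TZVP. The blind forecast of 24.0 kcal/mol for the barrier in free energy (harmonic, 1 M) above the reactant at its lowest located minimum at M06-2X/def2-TZVP//B3LYP-D3(BJ)/def2-SVP in the gas phase lies 1.1 kcal/mol under the calculated value and counts as a hit.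

The step as a whole comes with a reaction energy in free energy (harmonic, 1 M) between the separate, relaxed molecules of the two sides at M06-2X/def2-TZVP//B3LYP-D3(BJ)/def2-SVP in the gas phase that comes to -12.9 kcal/mol.

Continuum solvents are worth keeping in these notes too. Going from the gas phase to a conductor-like polarizable continuum model of toluene at B3LYP-D3(BJ)/def2-SVP, in electronic energy, raises the barrier, counted from the reactant at its lowest located minimum, by 2.7 kcal/mol. Going from the gas phase to the SMD (solvation model based on density) continuum model of toluene at B3LYP-D3(BJ)/def2-SVP, in electronic energy, raises the barrier, counted from the reactant at its lowest located minimum, by 1.2 kcal/mol. The second solvent comes next, in the same two models. Going from the gas phase to a conductor-like polarizable continuum model of acetonitrile at B3LYP-D3(BJ)/def2-SVP, in electronic energy, raises the barrier, counted from the reactant at its lowest located minimum, by 5.0 kcal/mol. Going from the gas phase to the SMD (solvation model based on density) continuum model of acetonitrile at B3LYP-D3(BJ)/def2-SVP, in electronic energy, raises the barrier, counted from the reactant at its lowest located minimum, by 3.4 kcal/mol.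

On to the geometry, with the breaking bond as the opener. It opens from a C2-N5 distance of 1.57 Å at the reactant end of the path to a C2-N5 distance of 2.23 Å at the transition state. The forecast of 2.15 Å for C2-N5 is 0.08 Å shorter than the calculated value and counts as a hit.

The forming bond ends up with a C7-O1 distance of 1.42 Å at the product end of the path and passes through a C7-O1 distance of 2.23 Å at the transition state. The forecast of 2.05 Å for C7-O1 is 0.18 Å shorter than the calculated value.

Lengths alone leave open how far the electrons have moved. For that, by bond order is meant the Wiberg bond order in the IAO basis, by charge the IAO charge, at B3LYP-D3(BJ)/def2-SVP. The two bonds being made and broken show a bond order of 0.29 for C7-O1 at the transition state and a bond order of 0.32 for C2-N5. The allyl pair shows a bond order of 1.38 for C4-C2 and a bond order of 1.56 for C7-C4.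

Charges on the two heteroatoms come in pairs. The oxide end carries O1 with a charge of -0.70 e at the reactant end of the path and then O1 with a charge of -0.47 e at the transition state. The nitrogen has N5 with a charge of 0.28 e at the reactant end of the path and then N5 with a charge of 0.15 e at the transition state.

Now the motion over the saddle. C7-O1 makes up 69% of the stretching of the two forming and breaking bonds in the imaginary mode, and C2-N5 makes up 31% of the stretching of the two forming and breaking bonds in the imaginary mode.

Then the progress of each bond. C7-O1 has covered 29% of the way to its product bond order at the transition state, and C2-N5 has covered 63% of the way to its product bond order. Along the path C2-N5 changes before C7-O1. On average the two forming and breaking bonds stand at 46% of their change in bond order at the transition state. On the look of the saddle point, the blind forecast that the transition state would be central holds: the transition state is central.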